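Let us begin with the step as drawn, `C[N:1]([OH:8])[N:7](N)[CH3:9]>>C[N:1]([O-:8])[N:7]=[NH2+].[CH4:9]`: C9-H8 has to form, and both C9-N7 and O8-H8 have to break. Read the left side with me. In `[CH3:9][N:7](N)[N:1](C)[OH:8]`, N1 carries a methyl group, the oxygen O8 and the nitrogen N7. O8 still holds H8. N7 holds the methyl carbon C9 and an amino group.

What leaves? C9 takes H8 with it, and the two end up as `[CH4:9]`. What stays behind? You are left with `C[N:1]([O-:8])[N:7]=[NH2+]`, and you can read its formal charges straight off the drawing: a minus on O8 and a plus on the terminal nitrogen. So H8 has to pass from O8 to C9. Now name the atoms that take part: H8, O8, N1, N7 and C9. At the saddle point these reacting atoms form a ring of five atoms.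

Where was that saddle point found? Its geometry and those of the minima on both sides were optimised at B3LYP-D3(BJ)/def2-SVP in the gas phase. Every other level you meet today is a single point on those geometries. So what is open? How high is the barrier, and what is the energy difference between the two ends of the path? And how far does each number differ from level to level?

A word on the convention: what follows is electronic energy at B3LYP-D3(BJ)/def2-SVP in the gas phase wherever nothing else is named, with each barrier counted from the minimum at the reactant end of the path. The climb to the saddle point comes out as a barrier of 43.7 kcal/mol in electronic energy above the minimum at the reactant end of the path at B3LYP-D3(BJ)/def2-SVP in the gas phase. For the step as a whole the calculation finds a reaction energy in electronic energy between the minima at the two ends of the path at B3LYP-D3(BJ)/def2-SVP in the gas phase that comes to -21.4 kcal/mol.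

What do you get at the other levels? Take the names in order, and begin with B3LYP/def2-SVP, whose basis set is the one you have just seen. Here the step carries a barrier of 44.3 kcal/mol in electronic energy above the minimum at the reactant end of the path at B3LYP/def2-SVP//B3LYP-D3(BJ)/def2-SVP in the gas phase. Beside it comes a reaction energy in electronic energy between the minima at the two ends of the path at B3LYP/def2-SVP//B3LYP-D3(BJ)/def2-SVP in the gas phase that comes to -22.9 kcal/mol. And the shift? Set against B3LYP-D3(BJ)/def2-SVP, B3LYP/def2-SVP//B3LYP-D3(BJ)/def2-SVP moves the barrier, counted from the minimum at the reactant end of the path, by 0.5 kcal/mol, which counts as about the same, both in electronic energy in the gas phase.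

Now you have a new name in both parts: M06-2X/def2-TZVP, with a new basis set. How high is the barrier there? This step now carries a barrier of 53.5 kcal/mol in electronic energy above the minimum at the reactant end of the path at M06-2X/def2-TZVP//B3LYP-D3(BJ)/def2-SVP in the gas phase. Next to it stands a reaction energy in electronic energy between the minima at the two ends of the path at M06-2X/def2-TZVP//B3LYP-D3(BJ)/def2-SVP in the gas phase that comes to -14.0 kcal/mol. The shift is this one: set against B3LYP-D3(BJ)/def2-SVP, M06-2X/def2-TZVP//B3LYP-D3(BJ)/def2-SVP raises the barrier, counted from the minimum at the reactant end of the path, by 9.8 kcal/mol, both in electronic energy in the gas phase.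

Then comes the last name, ωB97M-V/def2-TZVP, whose basis set is that of the level before. What does it give you? You read off a barrier of 52.2 kcal/mol in electronic energy above the minimum at the reactant end of the path at ωB97M-V/def2-TZVP//B3LYP-D3(BJ)/def2-SVP in the gas phase. With it goes a reaction energy in electronic energy between the minima at the two ends of the path at ωB97M-V/def2-TZVP//B3LYP-D3(BJ)/def2-SVP in the gas phase that comes to -15.8 kcal/mol. And the shift for this saddle point? Set against B3LYP-D3(BJ)/def2-SVP, ωB97M-V/def2-TZVP//B3LYP-D3(BJ)/def2-SVP raises the barrier, counted from the minimum at the reactant end of the path, by 8.5 kcal/mol, both in electronic energy in the gas phase.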